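`C/[CH:8]=[CH:1]/[CH:2]=[CH:4]/CO.C[CH:6]=[O:7]>>C[C@H:8]1[CH:1]=[CH:2][C@@H:4](CO)[O:7][C@@H:6]1C`

`CO/[CH:4]=[CH:2]/[CH:1]=[CH:8]/C.C[CH:6]=[O:7]>>CO[C@@H:4]1[CH:2]=[CH:1][C@H:8](C)[C@@H:6](C)[O:7]1`

As drawn, from left to right, either reaction is a hetero-Diels-Alder reaction of a diene with a heterodienophile.

What stays the same in both reactions is the partner, acetaldehyde, with its carbon-oxygen double bond C6-O7 and a methyl group on C6. The diene chain also stays the same: it runs C8, C1, C2, C4, with double bonds at C8-C1 and C2-C4 and a methyl group on C8. The aldehyde adds across the two ends of that chain. C6 joins C8 and O7 joins C4, so C8-C6 and C4-O7 are the two new bonds. No bond breaks outright. C8-C1 drops to a single bond, C2-C4 drops to a single bond, C6-O7 drops to a single bond, and C1-C2 rises to a double bond.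

The one change is the group on C4. In the hydroxymethyl member, C4 carries a carbon bearing a hydroxyl group; in the methoxy member, C4 carries an oxygen bearing a methyl group. Either way, the group stands directly on a reacting atom, the one that gains the new bond to O7.

Each product is a six-membered ring of five carbons and one oxygen, with methyl groups on C6 and C8 and defined stereocentres at C4, C6 and C8. In the hydroxymethyl member's product, C4 holds the ring oxygen and the hydroxymethyl group; in the methoxy member's product, C4 holds the ring oxygen and the methoxy oxygen.

Both media use one set of geometries, optimised in the gas phase; no lower barrier is named where the two lie within 1.0 kcal/mol; all barriers here are electronic energies from one level, B3LYP-D3(BJ)/def2-SVP; a barrier means, for both members, the height above the separated molecules. Each member's transition state is the exo one; the endo paths are not compared here.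

In the gas phase one finds a barrier of 17.5 kcal/mol for the hydroxymethyl member and of 18.6 kcal/mol for the methoxy member; the gap is 1.1 kcal/mol, and the lower barrier is the hydroxymethyl member's.

In a conductor-like polarizable continuum model of toluene, the hydroxymethyl member has a barrier of 19.2 kcal/mol and the methoxy member one of 19.4 kcal/mol: the two lie 0.2 kcal/mol apart, too close to call.

The change from the gas phase to the conductor-like model of toluene moves the hydroxymethyl member's barrier by +1.7 kcal/mol and the methoxy member's by +0.8 kcal/mol; taken as the methoxy member's barrier less the hydroxymethyl member's, the gap is +1.1 kcal/mol in the gas phase and +0.2 kcal/mol in the conductor-like model of toluene, a move of 0.9 kcal/mol.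

Taking the counted pairs of the class together, 507 pairs of 515 reactions, by size, the median move is 0.5 kcal/mol for a barrier and 0.3 kcal/mol for a gap, and eight gaps of ten move by 0.7 kcal/mol or less; among the 355 pairs with a called gap in the gas phase the order is the same in the conductor-like model of toluene for 337, the other way round for none and too close to call for 18; this pair is one of those counted.

When a further pair of the class is taken up, take the gap in the gas phase as the estimate of the gap in the conductor-like model of toluene, usually to within 0.7 kcal/mol; against a gap's 0.3 kcal/mol, a barrier's own median move is 0.5 kcal/mol: more, but not twice as much; none of these numbers says how accurate the continuum model is.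

This pair's own move of the gap, 0.9 kcal/mol, lies beyond the 0.7 kcal/mol that covers eight cases of ten; the hydroxymethyl member has the lower barrier in the gas phase; in the conductor-like model of toluene the two are too close to call.

How often such an estimate holds was counted on some computed cases of the class; for further cases it may hold less often.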